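`c1(cc(C(=O)[O:8][C@@H:5]2[C@H:11]([C@@H:10]([O:3][C@H:2]([CH2:6]O)[C@H:4]2[OH:7])[OH:9])[O:1]C(=O)c2cc(c(c(O)c2)O)O)cc(O)c1O)O`

The molecule holds a central sugar ring closed through O3 and a pair of gallate benzene rings, each joined to it by an ester link, one through O1 on C11 and the other through O8 on C5. This digalloyl glucose is drawn as follows: `c1(cc(C(=O)[O:8][C@@H:5]2[C@H:11]([C@@H:10]([O:3][C@H:2]([CH2:6]O)[C@H:4]2[OH:7])[OH:9])[O:1]C(=O)c2cc(c(c(O)c2)O)O)cc(O)c1O)O`. The moving part is the sugar ring itself, C11-C10-O3-C2-C4-C5, and its side groups ride along with it: the esters on C11 and C5, the hydroxyl O9 on C10, the hydroxyl O7 on C4, and the hydroxymethyl group through C6 on C2. The motion is a tetrahydropyran ring moving out of its chair. The chair is the one in which O1 on C11 is equatorial, O9 on C10 is equatorial, C6 on C2 is equatorial, O7 on C4 is equatorial and O8 on C5 is equatorial. The neural network potential OrbMol v2 gave the energies and coordinates.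

The forecaster began from the starting chair, which it judged about as relaxed as this sugar ring could be, and reckoned that leaving it cost torsional strain and pushed some groups into flagpole or axial-like positions. It thought that the ring oxygen O3, with lower torsional demands than a carbon, softened the path somewhat. It supposed that the hydroxyl O9 on C10 gained some help from the lone pairs of O3 on turning axial, which aided the end state a little. It judged that the neighbouring esters on C11 and C5, already gauche, could stack their aromatic rings or bring carbonyls near hydroxyls in a suitable twist-boat, a real gain in the gas phase. It added that the hydroxymethyl group on C2 and the hydroxyl O7 on C4 could form new hydrogen bonds across the ring in a boat, partly repaying the strain. The barrier, it reasoned, was less compensated, because the half-chair flattened the ring and eclipsed the esters before these contacts formed. It therefore granted the end state a clear discount from a plain ring and the barrier hardly any.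

The potential aims to copy ωB97M-V with def2-TZVPD. From the chair the ring goes over to a boat-like form. Barriers count from the starting minimum, in gas-phase electronic energy. The path crosses a saddle point 7.5 kcal/mol above the start. The path started from one initial conformer. The total pucker of the ring reads 0.58 Å at the top, against 0.60 Å in the chair and 0.73 Å in the boat-like form. On the barrier the forecaster gave 10.0 kcal/mol, which is 2.5 kcal/mol too high. The end lies 5.2 kcal/mol above the start. The boat-like form sits behind a return barrier of 2.3 kcal/mol. On the end minus the start the forecaster said 5.0 kcal/mol, which is 0.2 kcal/mol too low. The other chair lies beyond this step and was not computed.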